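Look at the reaction as drawn, `[CH3:4][OH:9].N#Cc1ccc([C:6](C2CC2)=[O:5])cc1>>[CH2:4]=[O:9].N#Cc1ccc([C@H:6](C2CC2)[OH:5])cc1`, and start with what sits on the atoms that change. As drawn, from left to right, this step is an uncatalysed transfer of two hydrogens from an alcohol to a carbonyl group.

What is the alcohol here? It is methanol, `[CH3:4][OH:9]`. C4 carries O9, the hydrogen H4 and two other hydrogens, and O9 carries H9. And the carbonyl partner? It is the ketone `N#Cc1ccc([C:6](=[O:5])C2CC2)cc1`, with C6 double-bonded to O5. C6 has two carbon substituents, a cyclopropyl group and a benzene ring. The cyclopropyl group is a ring of three carbons. The benzene ring has six carbons and holds a cyano group at the position opposite C6.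

Which atoms take part in the transfer? H4 sits on carbon and passes to carbon; H9 sits on oxygen and passes to oxygen. Two bonds break, H4-C4 and O9-H9. Two bonds form, H4-C6 and H9-O5. What of the two carbon-oxygen bonds you started with? C4-O9 rises to a double bond, and C6-O5 drops to a single bond. The two other hydrogens stay on C4, and the cyclopropyl group and the benzene ring stay on C6.

What comes out? You get formaldehyde, `[CH2:4]=[O:9]`, where C4 now bears O9 by a double bond and two hydrogens. You also get the alcohol `N#Cc1ccc([C@@H:6]([OH:5])C2CC2)cc1`, where C6 now bears the former H4 and the hydroxyl group O5-H9, and is drawn as a stereocentre of one configuration.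

Counted from the separated molecules: electronic energies, gas phase, geometries from B3LYP-D3(BJ)/def2-SVP throughout. This step's barrier is 32.6 kcal/mol at M06-2X/def2-TZVP and 33.7 kcal/mol at ωB97M-V/def2-TZVP: it moves by +1.1 kcal/mol. The 92 steps of its class computed alike show +1.3 kcal/mol in the median for that change, eight of ten between +0.9 kcal/mol and +1.6 kcal/mol: this step lies inside that span. For a next step of this class computed alike: add the class's median to the barrier at M06-2X/def2-TZVP and allow for 0.4 kcal/mol: in eight of ten or more of these steps the sum lay that near the barrier at ωB97M-V/def2-TZVP. This step's own sum, 33.9 kcal/mol, misses its barrier at ωB97M-V/def2-TZVP by 0.2 kcal/mol: within the allowance; without the median added the miss is 1.1 kcal/mol; this step is one of the 92 steps counted.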